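`N#C[S@:4](=O)[O:2][CH2:7][C:5]#[CH:9]>>N#C[S:4](=O)([CH:9]=[C:5]=[CH2:7])=[O:2]`

`O=[S@:4](c1ccc(Cl)cc1)[O:2][CH2:7][C:5]#[CH:9]>>O=[S:4](c1ccc(Cl)cc1)([CH:9]=[C:5]=[CH2:7])=[O:2]`

Taken from left to right as drawn, each of the two reactions is a [2,3] rearrangement of a propargyl sulfinate to an allenyl sulfone.

One group is changed between the two reactions: S4 carries a cyano group in the cyano member and a 4-chlorophenyl group in the 4-chlorophenyl member. On the left-hand side of each reaction stands the propargyl sulfinate. Its S4 holds one oxygen by a double bond and is tied through O2 to the methylene carbon C7; C7 is bonded to C5, and C5 is joined by a triple bond to the end carbon C9. On the right-hand side stands the allenyl sulfone, a chain of C7, C5 and C9 attached to S4 by its C9 end. The new bond is C9-S4, which forms. The bond that is gone is C7-O2, which breaks. O2-S4 rises to a double bond, and C5-C7 rises to a double bond as well. C9-C5, triple on the left, is a double bond on the right. The changed group sits on S4, an atom whose bonds change, and it stands there on both sides. The cyano group is attached through its carbon, the 4-chlorophenyl group through a ring carbon, with the chlorine further off, at the opposite ring position.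

Right-hand side less left-hand side, taken between the reactant and the product, each at its lowest located minimum: that is either member's reaction energy; the same structures, those optimised at B3LYP-D3(BJ)/def2-SVP, are used at both levels; gas phase and electronic energy are common to the four reaction energies; a difference of 1.0 kcal/mol or less is too close to call; above that, the lower reaction energy is the more negative or less positive one. The cyano member's reaction energy at B3LYP-D3(BJ)/def2-SVP amounts to 2.6 kcal/mol, the 4-chlorophenyl member's to -1.9 kcal/mol; the difference comes to 4.5 kcal/mol, and the lower value belongs to the 4-chlorophenyl member. The reaction energies at ωB97M-V/def2-TZVP are -10.1 kcal/mol (the cyano member) and -14.4 kcal/mol (the 4-chlorophenyl member): the 4-chlorophenyl member is lower in reaction energy by 4.3 kcal/mol. The difference, the 4-chlorophenyl member's reaction energy less the cyano member's, is itself a reaction energy: that of a formal exchange, the 4-chlorophenyl member's reaction run forwards and the cyano member's run backwards. Putting ωB97M-V/def2-TZVP in place of B3LYP-D3(BJ)/def2-SVP shifts the cyano member's reaction energy by -12.7 kcal/mol and the 4-chlorophenyl member's by -12.5 kcal/mol; the difference was -4.5 kcal/mol and becomes -4.3 kcal/mol: a change of 0.2 kcal/mol. For 41 counted pairs from 35 reactions of the class, signs aside, the median is 12.5 kcal/mol for a reaction energy's shift and 0.4 kcal/mol for a difference's change, and 1.2 kcal/mol bounds the change in eight pairs out of ten; ranking is possible at B3LYP-D3(BJ)/def2-SVP for 13 pairs: at ωB97M-V/def2-TZVP the ranking comes out the same in 8, opposite in none, too close to call in 5; this pair was itself counted for the class. In the case of one more pair from this class, the difference at B3LYP-D3(BJ)/def2-SVP serves as the estimate at ωB97M-V/def2-TZVP, to within 1.2 kcal/mol eight times out of ten; the ranking is kept in 8 of 13 ranked pairs; single reaction energies are shifted at least twice as much, 12.5 kcal/mol against 0.4 kcal/mol in the median; the accuracy of either level is not what these counts test. The rule, applied to this pair, misses by 0.2 kcal/mol, within the 1.2 kcal/mol allowed; the 4-chlorophenyl member stays the lower member, at B3LYP-D3(BJ)/def2-SVP and at ωB97M-V/def2-TZVP.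

How often such an estimate holds was counted on some computed cases of the class; for further cases it may hold less often.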